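Compound P, `C[C@H:2]1[N:4]([CH2:1]CN(C1)C(C=C)=O)[C:5](=[O:3])Oc1cc2c(ncnc2cc1OC)Nc1cc(no1)C(C)(C)C`, strings its rings in a chain: a quinazoline with a methoxy group reaches a tert-butyl isoxazole through an amino link, and through an oxygen and the carbonyl carbon C5 it reaches N4 of a piperazine, whose far nitrogen carries an acryloyl group. Compound Q, `c1(Cl)c[c:10](ccc1Cl)[C@@H:9]1[N:7]([CH2:8][C@@H](COc2ccc(Cl)cc2)O1)[C:11](OC)=[O:6]`, is built around an oxazolidine, with a dichlorophenyl ring joined at C9 and a chlorophenoxymethyl arm on the ring carbon bonded to C8. Behind coordinates and energies stands OrbMol v2, a neural network potential. Look first at what the drawings share: a carbonyl carbon holding a doubly bonded oxygen and a singly bonded oxygen, attached to a ring nitrogen that stands between ring carbons. The step, each time, is a turn around the bond from carbon to nitrogen of a carbamate. The neighbours of that nitrogen are where they part company: C2 bears a methyl group and C1 is a methylene, while C9 bears the dichlorophenyl ring and the ring oxygen and C8 is a methylene.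

The side of O3 of compound P is held by C2 in the starting form and by C1 in the final form. C5-N4 of compound P moves from 1.36 Å through 1.42 Å at the top of the barrier to 1.36 Å. The scale is gas-phase electronic energy, from the first minimum. The path passes through a saddle point 18.4 kcal/mol above the start for compound P. Each barrier comes from one starting conformer only. The second minimum of compound P sits 4.3 kcal/mol above the first. OrbMol v2 was trained to match ωB97M-V in def2-TZVPD.

In the starting form C8 of compound Q stands on the side of O6, and in the final form C9 does. In the starting form C11-N7 of compound Q is 1.36 Å, at the top of the barrier 1.43 Å, in the final form 1.36 Å. C9-C10 of compound Q turns as well on the way. The turn here makes a climb of 13.3 kcal/mol to the saddle point for compound Q. A single transition state was computed for each molecule, and others may exist. End minus start of compound Q comes to 0.1 kcal/mol, and the two count as level. From compound Q to compound P the barrier goes up by 5.1 kcal/mol. Set side by side, the rings at the nitrogen are a piperazine and an oxazolidine, and the carbonyl carbons carry an aryloxy group and a methoxy group. These are different molecules, so a gap in barrier need not come from the axis alone.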